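The ether `[CH2:5]=[CH:13][CH2:7][O:8][c:3]1[cH:12][cH:10][cH:11][c:9](COC)[cH:4]1` is a benzene ring with two substituents. An allyloxy group stands on C3, with O8 bound to the ring and C7 as the methylene end of the allyl chain; C7 is bound to C13, which carries the terminal alkene carbon C5. A methoxymethyl group stands on C9, and one ring carbon, C4, lies between C9 and C3. Both ring neighbours of C3 bear hydrogen, so C5 has two sites to reach: C12, whose other neighbour is C10, and C4, whose other neighbour is C9, the carbon with the methoxymethyl group.

Every path breaks O8-C7 and forms one new bond to C5: C12-C5 on path 1 and path 2, C4-C5 on path 3 and path 4. In the same step C3-O8 rises to a double bond, C7-C13 rises to a double bond, and C13-C5 drops to a single bond. Each product is a cyclohexadienone, with C3 as its carbonyl carbon and the allyl chain now bound through C5. Path 1 ends in `C=CC[C@H]1C=CC(COC)=CC1=O`, path 2 in `C=CC[C@@H]1C=CC(COC)=CC1=O`, and path 3 and path 4 both in `C=CC[C@@H]1C(=O)C=CC=C1COC`. The first two of these are mirror images, but the hand drawn is arbitrary: the ether is achiral, so each path gives both enantiomers of its product. A second fork lies in the shape: six of the labelled atoms form the ring of the transition state, a chair on path 1 and path 3, a boat on path 2 and path 4.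

The forecaster reasoned that a chair would keep the forming and breaking bonds staggered. It reasoned that a boat would force the allyl unit over the ring, with eclipsing. The forecaster judged that this shape preference should outweigh the effect of a single saturated group. The forecaster expected that C5 approaching C4 would meet the side chain on C9 and that this would add a penalty. C12 should be the easier site, with no such neighbour. The forecaster expected that the barriers would rise from the chair at C12 through the chair at C4 and the boat at C12 to the boat at C4, which would suffer both penalties.

Barriers are counted from the reactant at its lowest located minimum; unless something else is named they are given in electronic energy, in the gas phase, at ωB97M-V/def2-TZVP//B3LYP-D3(BJ)/def2-SVP. On the ranking of the four paths, the blind forecast that the barriers would rise in the order path 1, path 3, path 2 and path 4 holds as far as the calculation tells them apart: in rising order of the barrier in electronic energy above the reactant at its lowest located minimum at ωB97M-V/def2-TZVP//B3LYP-D3(BJ)/def2-SVP in the gas phase: path 3, 39.2 kcal/mol, and path 1, 40.0 kcal/mol, about the same; path 4, 43.9 kcal/mol, and path 2, 44.8 kcal/mol, about the same.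

Between the two chairs, the barrier in electronic energy above the reactant at its lowest located minimum at ωB97M-V/def2-TZVP//B3LYP-D3(BJ)/def2-SVP in the gas phase of path 1 and that of path 3 lie 0.8 kcal/mol apart, which counts as about the same. Path 3 and path 1 lie too close to name a winner. At C4, where chair and boat can be set side by side, the barrier in electronic energy above the reactant at its lowest located minimum at ωB97M-V/def2-TZVP//B3LYP-D3(BJ)/def2-SVP in the gas phase of path 3 lies 4.7 kcal/mol below that of path 4. Overall the calculation gives a range of 5.6 kcal/mol between the lowest and the highest value of the barrier in electronic energy above the reactant at its lowest located minimum at ωB97M-V/def2-TZVP//B3LYP-D3(BJ)/def2-SVP in the gas phase in the series. For the finished dienones, in rising order of the reaction energy in electronic energy between the separate, relaxed molecules of the two sides at ωB97M-V/def2-TZVP//B3LYP-D3(BJ)/def2-SVP in the gas phase: path 4, 7.5 kcal/mol, and path 3, 7.6 kcal/mol, and path 1, 8.1 kcal/mol, and path 2, 8.1 kcal/mol, about the same.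

The next question concerns the transition states themselves. Bond orders are Wiberg bond orders in the IAO basis, at B3LYP-D3(BJ)/def2-SVP. On average the two forming and breaking bonds stand at 54% of their change in bond order at the transition state of path 1, and on average the two forming and breaking bonds stand at 54% of their change in bond order at the transition state of path 3. For the boats, on average the two forming and breaking bonds stand at 54% of their change in bond order at the transition state of path 2, and on average the two forming and breaking bonds stand at 54% of their change in bond order at the transition state of path 4. The transition state is central in all four paths.

The chair at C12 has C12-C5 at 2.21 Å and O8-C7 at 2.12 Å at the transition state of path 1, with a synchronicity of 0.72 at the transition state of path 1. The chair at C4 comes to C4-C5 at 2.20 Å and O8-C7 at 2.12 Å at the transition state of path 3, with a synchronicity of 0.73 at the transition state of path 3. The boat at C12 shows C12-C5 at 2.28 Å and O8-C7 at 2.19 Å at the transition state of path 2, with a synchronicity of 0.66 at the transition state of path 2. The boat at C4 shows C4-C5 at 2.26 Å and O8-C7 at 2.17 Å at the transition state of path 4, with a synchronicity of 0.67 at the transition state of path 4.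

Of the chairs, at the transition state of path 1, O8-C7 is further along than C12-C5, and at the transition state of path 3, O8-C7 is further along than C4-C5. Turning to the boats, at the transition state of path 2, O8-C7 is further along than C12-C5, and at the transition state of path 4, O8-C7 is further along than C4-C5. Side by side across the paths, in rising order of the length of O8-C7 at the transition state: path 1, 2.12 Å, and path 3, 2.12 Å, about the same; path 4, 2.17 Å, and path 2, 2.19 Å, about the same.

Does the O8-C7 distance at the transition state go along with the barrier?

Among the four paths, in every pair that differs in both, the lower barrier in electronic energy above the reactant at its lowest located minimum at ωB97M-V/def2-TZVP//B3LYP-D3(BJ)/def2-SVP in the gas phase goes with the shorter O8-C7 distance at the transition state.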